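At the reactant end of the path, before any bond has started to change, there is one molecule, `CC1=C[C@H]2C=C(C(F)(F)F)[C@@H]1OC2=O`, and the step as drawn, with its reacting atoms labelled, runs `C[C:3]1=[CH:1][C@@H:2]2[C:6](=O)[O:9][C@H:4]1[C:11](C(F)(F)F)=[CH:5]2>>C[c:3]1[cH:1][cH:2][cH:5][c:11](C(F)(F)F)[cH:4]1.O=[C:6]=[O:9]`. As drawn, from left to right, this step is a retro-Diels-Alder loss of carbon dioxide from the bicyclic adduct of a 2-pyrone and an alkyne.

The reactant is a lactone built on a bicyclic frame. C2 and C4 are its bridgeheads, each bearing one hydrogen, and three bridges link them. One bridge is the pair C1 and C3, joined by a drawn double bond. Another is the pair C5 and C11, also joined by a drawn double bond. The remaining bridge is the ester unit, with its carbonyl carbon C6 bonded to C2 and its ring oxygen O9 bonded to C4. Each pair of bridges closes a six-membered ring, which gives three such rings in the drawing: one of all carbon and two that hold the ester unit.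

C3 bears a methyl group and C11 bears a trifluoromethyl group, while C1 and C5 each bear one hydrogen. Both substituted carbons are bonded to C4, so the bridgehead that holds the ring oxygen has the methyl-bearing carbon on one side and the trifluoromethyl-bearing carbon on the other. The bridgehead C2, which holds the carbonyl carbon, has C1 and C5 as its neighbours, and each of these carries a hydrogen.

Two bonds break in this step: C2-C6 and C4-O9. With both gone, the ester bridge leaves the frame as carbon dioxide, `O=[C:6]=[O:9]`, and O9-C6 rises to a double bond. The six carbons C2, C1, C3, C4, C11 and C5 stay in one ring, which is the benzene ring of `C[c:3]1[cH:1][cH:2][cH:5][c:11](C(F)(F)F)[cH:4]1`. C2-C1, C2-C5, C3-C4 and C4-C11, drawn single in the reactant, gain double-bond character. C1-C3 and C5-C11 are ring bonds of the same benzene ring in the product. The methyl group stays on C3 and the trifluoromethyl group on C11, and C4, with its hydrogen, is the ring carbon between them.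

At B3LYP-D3(BJ)/def2-SVP in the gas phase: electronic energies, counted from the minimum at the reactant end of the path; a bond's progress is the share made of its change in Wiberg bond order between the path's two ends. The step has a barrier of 16.1 kcal/mol and a reaction energy of -51.9 kcal/mol. At the saddle point C2-C6 measures 1.77 Å (bond order 0.62) and C4-O9 measures 1.91 Å (bond order 0.46). There the two breaking bonds have come 40% of their way on the mean; in its class, 372 steps computed alike, the median is 39% and eight of ten lie between 36% and 41%: this step lies at the upper edge of that span, within a point of its end. Cut in two at their median reaction energy, -53.4 kcal/mol, these steps stand so: the more downhill half has its saddle points at a median of 39%, the other half at 39%: within a point of each other: in this class the two halves do not part; this step is of the less downhill half. Three classes computed alike, in the order of their median reaction energies, each with that median and with the median of how far the bonds have come at its saddle points: this step's class, 372 steps: -53.4 kcal/mol, 39%; a rearrangement of an isocyanide to a nitrile, 195 steps: -19.3 kcal/mol, 61%; a [2+2] cycloreversion of a beta-lactam to an alkene and an isocyanate, 36 steps: +13.8 kcal/mol, 66%. Of every 100 steps of this step's class 0 have the bond in C2-C6's place further along at the saddle point, 83 the one in C4-O9's place, and in 17 the two are level or no call can be made; in this step C4-O9 is the further along. Within 3 points of the median of this step's class: there lie eight of ten or more of its steps, and so much a next step of the class has to allow for.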